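Look at the groups on the reacting atoms of this step, as drawn: `C/[N+:9]([CH2-:8])=[CH:1]/C#N.CO/[CH:2]=[CH:5]/C>>CO[C@@H:2]1[CH2:8][N:9](C)[C@H:1](C#N)[C@H:5]1C`. As drawn, from left to right, this step is a 1,3-dipolar cycloaddition of an azomethine ylide to an alkene. What sits on the ylide, the left-hand molecule? Its three reacting atoms are C8, N9 and C1. C8 is a bare methylene end with the formal negative charge, N9 carries the formal positive charge and a methyl group, and C1 bears a cyano group and is drawn with a double bond to N9. And the alkene on the right? C2 bears a methoxy group, C5 bears a methyl group, and these two groups stand trans across the C5-C2 double bond. Which atoms find new partners? On the product side, C1-C5 is a new bond, joining the cyano-bearing carbon to the methyl-bearing carbon. C8-C2 is the second new bond, joining the methylene end to the methoxy-bearing carbon. What is gone? No bond is lost outright: C5-C2 drops to a single bond, and the double bond at N9 appears as a single bond in the product. The product is a five-membered ring with one nitrogen in it, and it carries no formal charges. Its drawing fixes the configuration at three ring carbons: C1, C2 and C5. In this class two molecules become one; the two reaction energies told here are taken between the separate, relaxed molecules of the two sides, as the product side's energy less the reactant side's; everything here is at B3LYP-D3(BJ)/def2-SVP in the gas phase, the geometries and harmonic frequencies too. This step's reaction energy: -53.0 kcal/mol in electronic energy, -48.3 kcal/mol with zero-point energy; the correction is +4.7 kcal/mol. The correction is a change in zero-point energy, the energy that every vibration keeps even at absolute zero: one molecule made from two has more vibrations than the two had together. Over 22,029 computed steps of every class in which two molecules become one (up to 28 non-hydrogen atoms), the middle one of the corrections is +4.5 kcal/mol; four in five stay between +3.4 kcal/mol and +5.6 kcal/mol; so a step of no known class is estimated by its electronic reaction energy plus 4.5 kcal/mol, with 1.1 kcal/mol as the margin. That margin comes from the classes counted, most of them cycloadditions, and holds less often outside them. Among 449 counted steps of this class the median correction is +5.2 kcal/mol; +4.6 kcal/mol to +6.3 kcal/mol holds four in five; this step lies inside that range. The reaction energy with zero-point energy of a further step of this class is estimated by its electronic reaction energy plus 5.2 kcal/mol, the margin being 1.1 kcal/mol, as far as that range reaches from the median; such a margin covers the correction alone and says nothing of how accurate either reaction energy is. On this step, by the count of molecules alone, -53.0 kcal/mol plus 4.5 kcal/mol gives -48.5 kcal/mol, 0.2 kcal/mol from the computed -48.3 kcal/mol: inside the count's margin of 1.1 kcal/mol. The class's rule on this step: -53.0 kcal/mol plus 5.2 kcal/mol gives -47.8 kcal/mol, 0.5 kcal/mol from the computed -48.3 kcal/mol, inside the class's margin of 1.1 kcal/mol; on this step the rule by the count of molecules is the closer of the two. B3LYP-D3(BJ)/def2-SVP puts this step's electronic reaction energy too high: on the same geometries ωB97M-V/def2-TZVP gives -60.9 kcal/mol.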